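Methoxy member: `CO[C:6]1=[C:3](C)[CH2:1]S[CH2:8]1>>CO[c:6]1[c:3](C)[cH:1]s[cH:8]1.[H][H]`. Methoxycarbonyloxy member: `COC(=O)O[C:6]1=[C:3](C)[CH2:1]S[CH2:8]1>>COC(=O)O[c:6]1[c:3](C)[cH:1]s[cH:8]1.[H][H]`. The pair shown is made of two reactions of a single class: each time, from left to right as drawn, a loss of dihydrogen from a five-membered ring (a 1,4-elimination across the ring).

Same in both reactions: the left-hand side is one molecule, a ring with sulfur between C1 and C8 and a methyl group on C3, and the right-hand side is two molecules, the ring product and dihydrogen. On the left-hand side, C1 holds H1 and C8 holds H8. New on the right-hand side is H1-H8, the bond of the dihydrogen molecule, and H1-C1 and C8-H8 are gone. Inside the ring, as drawn, C1-C3 rises to a double bond, C6-C8 rises to a double bond, and C3-C6 drops to a single bond. The one changed group sits on C6, on both sides of each reaction. In the methoxy member, the oxygen on C6 is bonded to a methyl carbon. In the methoxycarbonyloxy member, that oxygen is bonded to a carbonyl carbon, which bears a methoxy group. C6 is itself an atom whose bonds change, as an end of C3-C6 and of C6-C8. C8, the carbon that loses H8, is next to C6. C1, the carbon that loses H1, is further off, across C3.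

The same structures, optimised at B3LYP-D3(BJ)/def2-SVP, are used for both kinds of energy, and the harmonic frequencies come from that level; only the kind of energy changes; level and medium stay B3LYP-D3(BJ)/def2-SVP and the gas phase; right-hand side less left-hand side, taken between the separate, relaxed molecules of the two sides: that is either member's reaction energy; two reaction energies within 1.0 kcal/mol of each other are too close to call; otherwise the more negative one is named as the lower; the conditions behind a free energy are an ideal gas at 1 atm for each molecule, and 298.15 K; where one molecule becomes two, vibration is traded for the free motion of a further molecule, and the entropy so gained puts the reaction energy in free energy below the electronic one. In electronic energy the reaction energy of the methoxy member is 15.2 kcal/mol and that of the methoxycarbonyloxy member 17.3 kcal/mol, so that the methoxy member lies 2.1 kcal/mol lower. The reaction energies in free energy are 1.2 kcal/mol (the methoxy member) and 3.0 kcal/mol (the methoxycarbonyloxy member); the difference comes to 1.8 kcal/mol, and the lower value belongs to the methoxy member. The methoxycarbonyloxy member's reaction energy less the methoxy member's equals the energy of an exchange on paper, in which the methoxycarbonyloxy member's reaction runs forwards and the methoxy member's backwards. As the kind of energy changes, the methoxy member's reaction energy shifts by -14.0 kcal/mol, the methoxycarbonyloxy member's by -14.3 kcal/mol; the difference between the two changes by 0.3 kcal/mol, from +2.1 kcal/mol to +1.8 kcal/mol. For 247 counted pairs from 215 reactions of the class, a pair's difference changes by a median of 0.2 kcal/mol, against 14.7 kcal/mol for a reaction energy alone, both as sizes; in eight pairs out of ten the change is 0.4 kcal/mol or less; of 97 pairs with a lower member in electronic energy, that member is still the lower in free energy in 79, the other one in none, and the call is too close in 18; this pair was itself counted for the class. In the case of one more pair from this class, carry the difference in electronic energy over unchanged; eight times out of ten the difference in free energy lies within 0.4 kcal/mol of that; the lower member stays the lower in 79 of 97 pairs that can be ranked; for a single reaction energy the median shift is 14.7 kcal/mol: at least twice a difference's 0.2 kcal/mol; the 0.4 kcal/mol reflects how the differences scatter, not how accurate the harmonic treatment is. Held against that rule, this pair's difference changes by 0.3 kcal/mol, within the rule's 0.4 kcal/mol; the methoxy member stays the lower member, in electronic energy and in free energy.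

How often such an estimate holds was counted on some computed cases of the class; for further cases it may hold less often.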